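What happens, bond by bond, in the step `CC[C:6](=[O:3])/[CH:9]=[C:7](/C)[O:8][C:5](C)=O>>CC/[C:6]([O:3][C:5](C)=O)=[CH:9]/[C:7](C)=[O:8]`, and what barrier does it have?

In the reactant, C6 carries an ethyl group and a double bond to O3, and its third neighbour is C9, a carbon with one hydrogen. C9 is doubly bonded to C7, which carries a methyl group and the singly bonded O8. O8 is in turn bonded to C5, the carbon of an acetyl group, which has a methyl group and a doubly bonded oxygen of its own. As drawn, C6 and O8 stand on the same side of the double bond between C9 and C7. The two oxygens O3 and O8 are linked through the three carbons C6, C9 and C7, and the molecule holds no ring.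

The step drawn here, read from left to right, is a 1,5-shift of an acyl group between the two oxygens of an enol ester of a 1,3-dicarbonyl compound.

The acetyl group changes partners: O3-C5 forms and O8-C5 breaks, so C5 is bonded to O8 on the left of the arrow and to O3 on the right. Along the chain between the two oxygens, O3-C6 drops to a single bond and C6-C9 rises to a double bond, while C9-C7 drops to a single bond and C7-O8 rises to a double bond. The product is again an enol ester, now with the acetyl group on O3: C6 bears the ethyl group and the acetyloxy group, and C7 is a ketone carbon bearing the methyl group. As drawn, O3 and C7 stand on the same side of the new double bond.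

On geometries from B3LYP-D3(BJ)/def2-SVP throughout: electronic energies in the gas phase, with barriers from the reactant at its lowest located minimum.

The barrier of this step: 17.1 kcal/mol at M06-2X/def2-TZVP; 14.7 kcal/mol at ωB97M-V/def2-TZVP; the move, -2.4 kcal/mol.

Its class, 160 steps computed alike, has a median of -2.1 kcal/mol for that change, with eight of ten from -2.6 kcal/mol to -1.7 kcal/mol: this step lies inside that span.

For a next step of this class computed alike: add the class's median to the barrier at M06-2X/def2-TZVP and allow for 0.5 kcal/mol: so near the sum came to the barrier at ωB97M-V/def2-TZVP in eight of ten or more of these steps.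

For this step the sum is 15.0 kcal/mol and the barrier at ωB97M-V/def2-TZVP 14.7 kcal/mol: 0.3 kcal/mol apart, within the allowance.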